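`[CH2:3]=[CH:1][CH:4]=[CH2:2].O=C1C=CC(=O)[CH:6]=[C:8]1Cl`

Two bonds have to be made: C3-C8 forms and C2-C6 forms. They join the two methylene ends of the diene `[CH2:3]=[CH:1][CH:4]=[CH2:2]` to the ring carbons C8 and C6 of `O=C1C=CC(=O)[C:8](Cl)=[CH:6]1`, where C8 carries the chlorine and C6 a hydrogen. Nothing is broken outright. In the diene, C3-C1 drops to a single bond and C4-C2 drops to a single bond, while C1-C4 rises to a double bond. In the quinone, C8-C6 drops to a single bond. The outcome is the bicyclic `O=C1C=CC(=O)[C@@]2(Cl)CC=CC[C@@H]12`, with the full labelled change written as `[CH2:3]=[CH:1][CH:4]=[CH2:2].O=C1C=CC(=O)[CH:6]=[C:8]1Cl>>O=C1C=CC(=O)[C@@H:6]2[CH2:2][CH:4]=[CH:1][CH2:3][C@:8]12Cl`.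

What does the saddle point look like? The reacting atoms C3, C1, C4, C2, C6 and C8 form a ring of six atoms there, and the approach is exo. This saddle point and the minima on both sides were optimised at B3LYP-D3(BJ)/def2-SVP in the gas phase, and every other level is a single point on those geometries.

How high is the barrier at the level of the geometries, and what is given back on the product side? A convention comes before any energy: barriers are counted from the separated molecules; unless something else is named they are given in electronic energy, in the gas phase, at B3LYP-D3(BJ)/def2-SVP. The optimised structures yield a barrier of 10.9 kcal/mol in electronic energy above the separated molecules at B3LYP-D3(BJ)/def2-SVP in the gas phase. For the product side the calculation finds a reaction energy of -44.6 kcal/mol in electronic energy between the separate, relaxed molecules of the two sides at B3LYP-D3(BJ)/def2-SVP in the gas phase.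

What does the other basis set do to the same saddle point? The single points come to a barrier of 10.4 kcal/mol in electronic energy above the separated molecules at B3LYP-D3(BJ)/6-31G(d)//B3LYP-D3(BJ)/def2-SVP in the gas phase. As for the shift, going from B3LYP-D3(BJ)/def2-SVP to B3LYP-D3(BJ)/6-31G(d)//B3LYP-D3(BJ)/def2-SVP, in electronic energy in the gas phase, moves the barrier, counted from the separated molecules, by 0.5 kcal/mol, which counts as about the same. The matching energy of the whole step is a reaction energy of -43.3 kcal/mol in electronic energy between the separate, relaxed molecules of the two sides at B3LYP-D3(BJ)/6-31G(d)//B3LYP-D3(BJ)/def2-SVP in the gas phase.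

What does the next level on that basis set say? Here the step has a barrier of 13.0 kcal/mol in electronic energy above the separated molecules at M06-2X/6-31G(d)//B3LYP-D3(BJ)/def2-SVP in the gas phase. Against the geometries' own level, going from B3LYP-D3(BJ)/def2-SVP to M06-2X/6-31G(d)//B3LYP-D3(BJ)/def2-SVP, in electronic energy in the gas phase, raises the barrier, counted from the separated molecules, by 2.1 kcal/mol. Reactants and product are separated by a reaction energy of -49.5 kcal/mol in electronic energy between the separate, relaxed molecules of the two sides at M06-2X/6-31G(d)//B3LYP-D3(BJ)/def2-SVP in the gas phase.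

And back on the basis set of the geometries? There the computed value is a barrier of 8.8 kcal/mol in electronic energy above the separated molecules at PBE0-D3(BJ)/def2-SVP//B3LYP-D3(BJ)/def2-SVP in the gas phase. In this case going from B3LYP-D3(BJ)/def2-SVP to PBE0-D3(BJ)/def2-SVP//B3LYP-D3(BJ)/def2-SVP, in electronic energy in the gas phase, lowers the barrier, counted from the separated molecules, by 2.2 kcal/mol. With it goes a reaction energy of -54.7 kcal/mol in electronic energy between the separate, relaxed molecules of the two sides at PBE0-D3(BJ)/def2-SVP//B3LYP-D3(BJ)/def2-SVP in the gas phase.

Which number does the remaining level attach to the step? It assigns a barrier of 17.1 kcal/mol in electronic energy above the separated molecules at ωB97M-V/def2-TZVP//B3LYP-D3(BJ)/def2-SVP in the gas phase, alongside a reaction energy of -46.0 kcal/mol in electronic energy between the separate, relaxed molecules of the two sides at ωB97M-V/def2-TZVP//B3LYP-D3(BJ)/def2-SVP in the gas phase. For the barrier, going from B3LYP-D3(BJ)/def2-SVP to ωB97M-V/def2-TZVP//B3LYP-D3(BJ)/def2-SVP, in electronic energy in the gas phase, raises the barrier, counted from the separated molecules, by 6.1 kcal/mol.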